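In the drawn reaction `CC[C@@H]([C@@H]1C[C@H]2CC[C@H](CO)[C@H]2O1)[OH:6].Cn1cc[n+:1]([C:3](C)=O)c1.C[C:8](=O)[O-:9]>>CC[C@@H]([C@@H]1C[C@H]2CC[C@H](CO)[C@H]2O1)[O:6][C:3](C)=O.C[C:8](=O)[OH:9].Cn1cc[n:1]c1`, the hydroxyl oxygen O6 of the substrate carries H6 and stands on a carbon that also bears an ethyl group and a ring carbon. A second hydroxyl group sits on a hydroxymethyl arm of the fused ring system and is drawn unchanged. In the acetyl methylimidazolium, the acetyl carbon C3 is bonded to the ring nitrogen N1 and carries a methyl group and a carbonyl oxygen. N1 bears the formal positive charge as drawn, and the other ring nitrogen bears a methyl group. In the acetate, O9 sits on C8 and bears the formal negative charge. The step is an acyl transfer from an acyl imidazolium ion to an alcohol, with a carboxylate taking the proton. O6-C3 forms, H6-O9 forms, C3-N1 breaks and O6-H6 breaks. In the products, O6 carries the acetyl group as an ester, the acetate has become acetic acid, and the methylimidazole ring is neutral.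

The forecaster reasoned that the reactants would lie in the gas phase as a tightly bound ion pair, with the acetate close to the cationic ring. The forecaster argued that the charges would have to begin to separate or neutralise on the climb, and that this cost should keep the barrier from vanishing. The forecaster expected the very electrophilic acetyl carbon and a strongly downhill overall step to work against that cost. The forecaster thought that the acetyl carbon should look nearly tetrahedral at the transition state, and that C3-N1 should be stretched as the leaving group began to depart. The forecaster reasoned that acetate should be a strong base in the gas phase, and that an alcohol oxygen bonding to a cationic acyl carbon should be very acidic. H6 should therefore sit mostly on O9 at the transition state, with H6-O9 only slightly longer than a hydroxyl bond.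

How long are these bonds at the saddle point? The optimised structure has 1.92 Å for O6-C3 and 1.19 Å for H6-O9 and 1.51 Å for C3-N1 and 1.22 Å for O6-H6 at the saddle. Against these stand C3-N1 at 1.45 Å at the reactant end of the path and O6-H6 at 1.00 Å at the path's reactant end. The new bonds in the products have O6-C3 at 1.36 Å at the end of the path and H6-O9 at 0.98 Å at the end of the path. The blind forecast of 1.72 Å for C3-N1 at the saddle turned out 0.21 Å too long. On the proton's side, the guess of 1.12 Å for H6-O9 was 0.07 Å too short.

The Wiberg bond orders were taken from GFN2-xTB. The calculation assigns an O6-C3 bond order of 0.34 at the saddle point and a C3-N1 bond order of 0.83. Around the proton stand an O6-H6 bond order of 0.38 and an H6-O9 bond order of 0.45. The acetate unit contributes a C8-O9 bond order of 1.32.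

How high does the barrier lie? The zero is the starting minimum, in gas-phase electronic energy; in that minimum the molecules form a single complex. Both geometries and energies were taken from OrbMol v2, which is a neural network potential. The potential approximates ωB97M-V/def2-TZVPD. The electronic energies were corrected by a small network trained on similar steps at the potential's target DFT level. The step has an activation barrier of 8.8 kcal/mol. The blind forecast of 10.0 kcal/mol for the barrier ended up 1.2 kcal/mol too high. For the overall step the calculation gives an energy change of -17.5 kcal/mol from start to end of the path, the products staying together as one complex. Just one starting conformer and arrangement of the partners was followed. The electronic energies contain no zero-point energy, while a hydrogen moves in this step. The path ends with the imidazole off the carbon, and a shallow adduct in between cannot be ruled out at the reference level.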